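What happens to the reacting atoms in the step `C[C:4](C)=[C:5](C)C.N[CH2:1][NH2:9]>>[H]/[N:9]=[CH:1]/N.C[CH:4](C)[CH:5](C)C`, and how high is its barrier?

The ring of atoms in which the bonds change holds six atoms at the saddle point: C1, H1, C4, C5, H9 and N9, closing back on C1. The steps of one class all share one pattern of changing bonds between the same elements; in this step two carbon-hydrogen bonds form, a carbon-hydrogen bond breaks, a hydrogen-nitrogen bond breaks, a carbon-nitrogen single bond becomes a double bond and a carbon-carbon double bond becomes a single bond; the members are steps that start from two molecules, taken from a public data set and computed anew. The sorting looks at the changing bonds and at which of them share an atom, at nothing beyond in the molecules; the members hold up to 10 non-hydrogen atoms.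

The alkene `C[C:4](C)=[C:5](C)C` is tetramethylethene: C4 and C5 are joined by a double bond, and each of them bears two methyl groups. The diamine `N[CH2:1][NH2:9]` is methanediamine: C1 bears two amino groups and two hydrogens, one of which is H1, and N9 is the nitrogen of one amino group, bearing H9 and one further hydrogen. On the carbon side of the diamine, the C1-H1 bond breaks and the H1-C4 bond forms. On its nitrogen side, the N9-H9 bond breaks and the H9-C5 bond forms. C1-N9 rises to a double bond, and C4-C5 drops to a single bond. The new double bond stands in formamidine, `[H]/[N:9]=[CH:1]/N`, where C1 bears one hydrogen and the remaining amino group and N9 bears one hydrogen. The saturated hydrocarbon `C[CH:4](C)[CH:5](C)C` has a new hydrogen on each of C4 and C5.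

In this class two molecules meet at the saddle point; its barriers here are measured from the separated molecules, at B3LYP-D3(BJ)/def2-SVP, on that level's own geometries and harmonic frequencies, each gas ideal at 1 atm, 298.15 K. From electronic to Gibbs free energy a barrier adds three changes: zero-point energy, thermal enthalpy, and entropy times minus the temperature. This step has an electronic barrier of 35.6 kcal/mol; in free energy it stands at 44.4 kcal/mol: a correction of +8.8 kcal/mol. By itself the entropy term is +12.8 kcal/mol: two molecules that moved freely are one unit at the saddle point, and that motion is now vibration. Over 51 counted steps of the class: a median correction of +8.4 kcal/mol, +7.5 kcal/mol to +9.2 kcal/mol for four in five; this step's correction lies inside that range. A margin of 0.9 kcal/mol around the electronic barrier plus 8.4 kcal/mol took in at least four in five of these steps: keep it for a further step. Applied here the rule yields 44.0 kcal/mol, the calculation 44.4 kcal/mol; that leaves 0.4 kcal/mol, which is inside the margin. With the geometries unchanged, a better level, ωB97M-V/def2-TZVP, gives this step an electronic barrier of 45.8 kcal/mol.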